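`FC(F)(F)[C:5]#[N+:6][O-:8].COC(=O)[C:7]1=[CH:9]CCC1=O>>COC(=O)[C@:7]12C(=O)CC[C@H:9]1[C:5](C(F)(F)F)=[N:6][O:8]2`

`FC(F)(F)[C:5]#[N+:6][O-:8].C[C:7]1=[CH:9]CCC1=O>>C[C@@:7]12C(=O)CC[C@@H:9]1[C:5](C(F)(F)F)=[N:6][O:8]2`

The two reactions shown share their class: either one, taken from left to right as drawn, is a 1,3-dipolar cycloaddition of a nitrile oxide to an alkene.

The methoxycarbonyl member carries a methoxycarbonyl group on C7 where the methyl member carries a methyl group, and that is the single change between them. The left-hand side of each holds the same nitrile oxide, with a trifluoromethyl group on C5, a triple bond C5-N6 and formal charges on N6 and O8. Beside it stands a five-membered carbocycle with a ring ketone and a double bond C9-C7; C7 is bonded to the ketone carbon, and C9 bears one hydrogen. The right-hand side of each is one molecule with two fused five-membered rings. Two bonds form, in both members alike: C5-C9 and O8-C7. The new ring is made of C5, N6, O8, C7 and C9, and it shares C9-C7 with the carbocycle. C9-C7 drops to a single bond. C5-N6 is a double bond on the right-hand side, and the formal charges on N6 and O8 are gone. Of the bonds between these atoms, none is missing from the right-hand side. The changed group stands directly on an atom whose bonds change, on both sides. On the left-hand side, C7 is a doubly bonded ring carbon holding that group and the ketone carbon; on the right-hand side, C7 holds that group, the ketone carbon, O8 and C9.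

A difference of 1.0 kcal/mol or less is too close to call; above that, the lower reaction energy is the more negative or less positive one; neither kind of energy has structures of its own: structures and harmonic frequencies are those of B3LYP-D3(BJ)/def2-SVP; a reaction energy is, for both members, the difference between the separate, relaxed molecules of the two sides, left-hand side subtracted from right-hand side; the reaction energies compared come from the single level B3LYP-D3(BJ)/def2-SVP, for the gas phase; zero-point correction means adding, for each molecule, the energy that its harmonic vibrations keep at absolute zero.

The methoxycarbonyl member's reaction energy in electronic energy amounts to -41.3 kcal/mol, the methyl member's to -43.5 kcal/mol; the difference comes to 2.2 kcal/mol, and the lower value belongs to the methyl member.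

In the zero-point-corrected energy, -38.0 kcal/mol is computed as the reaction energy of the methoxycarbonyl member, -39.8 kcal/mol as that of the methyl member: a difference of 1.8 kcal/mol, and the methyl member lies lower.

On paper, the methyl member's reaction forwards and the methoxycarbonyl member's backwards add up to an exchange, whose energy is the methyl member's reaction energy less the methoxycarbonyl member's.

The methoxycarbonyl member's reaction energy shifts by +3.3 kcal/mol between electronic energy and the zero-point-corrected energy; the methyl member's shifts by +3.7 kcal/mol; the difference was -2.2 kcal/mol and becomes -1.8 kcal/mol: a change of 0.4 kcal/mol.

Within the class (865 counted pairs from 961 reactions), the median sizes are 3.8 kcal/mol for the shift of a reaction energy and 0.3 kcal/mol for the change of a difference; in eight pairs out of ten the change stays at 0.6 kcal/mol or less; for the 624 pairs that can be ranked in electronic energy, the ranking in the zero-point-corrected energy is the same in 595, reversed in none and too close to call in 29; this pair is part of that count.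

For one more pair from the class, no correction is applied: the difference in electronic energy is taken over in the zero-point-corrected energy, and eight times out of ten that misses by 0.6 kcal/mol or less; of the 624 ranked pairs the ranking survives in 595; the 0.3 kcal/mol of a difference compares with 3.8 kcal/mol for a reaction energy on its own: at least double; the accuracy of the harmonic treatment is not what these counts test.

This pair: a change of 0.4 kcal/mol in the difference, within the 0.6 kcal/mol that covers eight pairs in ten; the ranking is the same both times: the methyl member lies lower in electronic energy and in the zero-point-corrected energy.

How often such an estimate holds was counted on some computed cases of the class; for further cases it may hold less often.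

B3LYP-D3(BJ)/def2-SVP puts the electronic reaction energies too high: on the same geometries ωB97M-V/def2-TZVP gives -48.7 kcal/mol for the methoxycarbonyl member and -50.5 kcal/mol for the methyl member.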